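The bonds to be broken and made carry the atom labels of the reaction as drawn: `COC(=O)Oc1ccc(-[c:5]2[n:7][n:1][n:9](C)[n:2]2)cc1>>COC(=O)Oc1ccc([C:5]#[N+:2][N-:9]C)cc1.[N:7]#[N:1]`. As drawn, from left to right, this step is a loss of dinitrogen from a 2-substituted tetrazole to a nitrile imine. The two bonds that break are C5-N7 and N9-N1, and the drawing shows no new bond between atoms that were apart in the reactant. The reactant `COC(=O)Oc1ccc(-[c:5]2[n:7][n:1][n:9](C)[n:2]2)cc1` holds a five-membered ring of one carbon and four nitrogens, in the sequence C5, N7, N1, N9, N2, with N2 bonded back to C5. C5 carries a benzene ring, and N9 carries a methyl group. N7, N1 and N2 bear no substituent. On the benzene ring, the position para to the attachment of C5 bears an oxygen of a methyl carbonate group. The reactant has no formal charges. N7 and N1 leave as the dinitrogen molecule `[N:7]#[N:1]`, in which N1-N7 is drawn as a triple bond. In the other product, `C[N-:9][N+:2]#[C:5]c1ccc(OC(=O)OC)cc1`, the atoms C5, N2 and N9 stand in an open chain. C5-N2 is drawn there as a triple bond, and C5 has the benzene ring as its one other neighbour. N2 bears a formal positive charge. N9, bonded to N2 and to its methyl group, bears a formal negative charge. The structures are the gas-phase ones throughout, and a solvent model is laid on them in single-point calculations; barriers are told in electronic energy, at B3LYP-D3(BJ)/def2-SVP; barriers are heights above the reactant at its lowest located minimum. For this step the calculation gives a barrier of 44.3 kcal/mol in the gas phase and of 46.1 kcal/mol in a conductor-like polarizable continuum model of toluene; the shift with the change of medium is +1.8 kcal/mol. Among the steps counted for the class, 274 in all, the median shift of the barrier is +1.7 kcal/mol; eight of ten lie between +0.6 kcal/mol and +2.0 kcal/mol; this step belongs to those counted and lies within that span. As for a further step of this class, the class's rule gives that step's barrier in the conductor-like model of toluene as the one in the gas phase plus 1.7 kcal/mol, plus or minus 1.1 kcal/mol, the span's greatest distance from the median; the margin speaks of the shift alone and leaves open whether the continuum model is right; more than half of the median shift is margin here (1.1 kcal/mol of 1.7 kcal/mol): the direction carries to a further step, the size much less so. On the present step 44.3 kcal/mol plus 1.7 kcal/mol comes out at 46.0 kcal/mol; in the conductor-like model of toluene the calculation finds 46.1 kcal/mol; the two lie 0.1 kcal/mol apart, inside the margin; with nothing added the gap would be 1.8 kcal/mol.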